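A methyl group and a furan ring sit side by side on the carbon-carbon double bond of the reactant, and that double bond lies next to the two carbons that hold a ketone bridge. The step as drawn is `C[C:2]1=[C:8](c2ccoc2)[C@H:4]2CC[C@@H:9]1[C:1]2=[O:3]>>C[C:2]1=[CH:9]CC[CH:4]=[C:8]1c1ccoc1.[C-:1]#[O+:3]`.

The step drawn here, read from left to right, is a cheletropic loss of carbon monoxide from a cyclic ketone to a diene.

What is each molecule? The reactant is a bicyclic ketone. It has a six-membered carbon ring, and a carbonyl carbon spans that ring as a one-atom bridge. The products are a six-membered carbon ring with two double bonds and a molecule of carbon monoxide.

Which atom carries what? C1 is the carbonyl carbon: it is double-bonded to O3 and bonded to C4 and C9, and it bears no hydrogen. C4 and C9 are the two bridgehead carbons. Each carries one hydrogen and one methylene group of the two-carbon chain that links them. C2 and C8 share the double bond of the reactant. C2 bears the methyl group and is bonded to C9. C8 bears the furan ring and is bonded to C4. The furan ring is joined through a carbon that is not bonded to its oxygen.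

What lies next to each end of the bridge? C4 stands next to the carbon with the furan ring, and C9 stands next to the carbon with the methyl group. The chain of two methylene groups is the same on both sides.

Which bonds break? Two bonds break in the same step: C4-C1 is lost and C9-C1 is lost. Both are single bonds to the carbonyl carbon, and C1 departs with O3 as carbon monoxide.

What becomes of the other bonds? C4-C8 rises to a double bond. C2-C9 rises to a double bond. C8-C2 drops to a single bond, the link between the two double bonds of the product. C1-O3 is double in the ketone and is drawn as a triple bond in carbon monoxide, with a formal negative charge on C1 and a formal positive charge on O3.

What stays in place? The methyl group stays on C2 and the furan ring stays on C8. In the product, C2 and C8 are the inner carbons of the diene unit. C4 and C9, each still bearing one hydrogen, are its outer carbons, joined by the same two methylene groups.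

A bond's progress is the share made of its change in Wiberg bond order from end to end of the path; the energies, electronic, in the gas phase, at B3LYP-D3(BJ)/def2-SVP, count from the minimum at the reactant end of the path. The step has a barrier of 36.7 kcal/mol and a reaction energy of +10.6 kcal/mol. At the saddle point C4-C1 measures 2.06 Å (bond order 0.42) and C9-C1 measures 2.16 Å (bond order 0.36).

On the mean the two breaking bonds have come 58% of their way at the saddle point; the 333 steps of its class computed alike show a median of 58%, eight of ten between 56% and 60%: this step lies inside that span. These steps split at their median reaction energy, +28.4 kcal/mol: the less uphill half has its saddle points at a median of 57%, the other half at 58%: within a point of each other: in this class the two halves do not part; this step is of the less uphill half. Three classes, computed alike and ordered by their median reaction energies, each with that median and, behind it, the median of how far the bonds have come at its saddle points: a 1,3-dipolar cycloaddition of an azimine to an alkyne, 158 steps: -51.5 kcal/mol, 30%; a Wolff rearrangement, 90 steps: -23.2 kcal/mol, 40%; this step's class, 333 steps: +28.4 kcal/mol, 58%. Eight of ten or more of the steps of this step's class keep within 2 points of its median; allow for as much on a next step of the class. At the more reliable ωB97M-V/def2-TZVP the median reaction energy for the Wolff rearrangement would be about -33 kcal/mol in place of -23.2 kcal/mol.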